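`C1COC([C:2](=[O:6])[SiH3:9])O1`

Bonds at issue, to be made and broken: Si9-O6 and Si9-C2, as in `C1COC([C:2](=[O:6])[SiH3:9])O1>>C1COC([C:2][O:6][SiH3:9])O1`. The step drawn here, read from left to right, is a 1,2-shift of silicon from carbon to oxygen in an acylsilane.

Start on the left. The step begins with one molecule and ends with one molecule, and the same atoms appear on both sides. C2 is the carbonyl carbon of the reactant. It carries O6 through a double bond, Si9 through a single bond, and a ring carbon through a single bond. C2 bears no hydrogen. O6 has C2 as its one neighbour here. Si9 is the silicon of a silyl group: besides C2, its neighbours are three hydrogens, and it carries no carbon group of any other kind.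

Now the ring. It is a five-membered dioxolane ring, made of two oxygens and three carbons. The ring carbon joined to C2 stands between the two ring oxygens and holds one hydrogen, so C2 has an acetal carbon as its neighbour. The two remaining ring carbons are methylene groups bonded to each other, each of them bonded to one ring oxygen.

Now the right side. Si9 is bonded to O6, and O6 is bonded to C2, so the chain reads C2, O6, Si9. Si9-O6 is the new bond. Si9-C2 breaks. C2-O6 drops to a single bond. That makes one bond that forms, one that breaks, and one that changes its order.

Atom by atom, Si9 keeps its three hydrogens and exchanges C2 for O6 as its fourth neighbour. O6 goes from one neighbour to two, C2 and Si9. C2 keeps the ring carbon and O6 and ends with those two neighbours alone, so the product is drawn as a carbene at C2, with no hydrogen on that carbon. Neither side carries a formal charge. No bond of the ring is among the bonds that change, and the bond from C2 to the ring carbon is drawn the same on both sides.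

At B3LYP-D3(BJ)/def2-SVP in the gas phase: electronic energies, counted from the minimum at the reactant end of the path; a bond's progress is the share made of its change in Wiberg bond order between the path's two ends. 40.3 kcal/mol up to the saddle point, +36.3 kcal/mol from end to end of the path. At the saddle point Si9-O6 measures 1.84 Å (bond order 0.43) and Si9-C2 measures 2.05 Å (bond order 0.49). On the mean the two forming and breaking bonds have come 53% of their way at the saddle point; the 50 steps of its class computed alike show a median of 56%, eight of ten between 50% and 62%: this step lies inside that span. Up to a reaction energy of +32.5 kcal/mol, their median, these steps make up the less uphill half, with saddle points at a median of 51%; the other half at 58%: in this class the bonds have come less far at the saddle points of the less uphill steps; this step is of the more uphill half. Beside two other classes computed alike, from the most downhill on, each with its median reaction energy and the median of how far the bonds have come at its saddle points: a 1,3-dipolar cycloaddition of a sulfine (a thiocarbonyl oxide) to an alkyne, 633 steps: -56.9 kcal/mol, 30%; a 1,3-dipolar cycloaddition of a sulfine (a thiocarbonyl oxide) to an alkene, 450 steps: -32.0 kcal/mol, 37%; this step's class, 50 steps: +32.5 kcal/mol, 56%. In this step's class the bonds have come within 6 points of the class's median in eight of ten or more of the steps: so much to allow for on a next step of the class; less far the less uphill that next step is. With the geometries unchanged, a better level, ωB97M-V/def2-TZVP, gives this step a barrier of 33.1 kcal/mol and a reaction energy of +29.3 kcal/mol. At ωB97M-V/def2-TZVP the median reaction energy for this step's class would be about +26 kcal/mol in place of +32.5 kcal/mol. At ωB97M-V/def2-TZVP the median reaction energy for the 1,3-dipolar cycloaddition of a sulfine to an alkyne would be about -49 kcal/mol in place of -56.9 kcal/mol. At ωB97M-V/def2-TZVP the median reaction energy for the 1,3-dipolar cycloaddition of a sulfine to an alkene would be about -28 kcal/mol in place of -32.0 kcal/mol.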